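What can be said before any energy is known? Start with the drawing. In the diene `CC(=O)O/[CH:4]=[CH:9]/[CH:6]=[CH2:8]` the terminus C4 bears the oxygen of an acetate ester group, while the other terminus, C8, is a plain methylene end. In `C=C[CH:5]=[O:3]` the carbonyl carbon C5 carries a vinyl group and is double-bonded to O3. The product `C=C[C@@H:5]1[CH2:8][CH:6]=[CH:9][C@@H:4](OC(C)=O)[O:3]1` is a six-membered ring containing O3. To get there, C8-C5 forms and C4-O3 forms. The drawn double bond moves to the middle of the former diene, where C6-C9 rises to a double bond, while C4-C9, C6-C8 and C5-O3 drop to single bonds.

How high should the climb be? The forecaster reasoned that the ester oxygen on C4 acts as a donor and that the carbonyl group next to a vinyl group acts as an acceptor. It reasoned that this pairing should bring the barrier down. Against that, the forecaster argued that a carbonyl group should be a poorer partner than an alkene because its strong pi bond has to be disrupted. For the reaction energy, the forecaster expected a release of energy from trading two pi bonds for two sigma bonds. It expected that release to be reduced by the strength of the carbonyl pi bond and partly restored by having two oxygens on C4.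

A number means nothing until its convention is fixed: what follows is electronic energy at ωB97M-V/def2-TZVP on geometries from B3LYP-D3(BJ)/def2-SVP in the gas phase wherever nothing else is named, with each barrier counted from the separated molecules. For the exo saddle point, with its ring of six reacting atoms, the calculation finds a 21.9 kcal/mol barrier in electronic energy above the separated molecules at ωB97M-V/def2-TZVP//B3LYP-D3(BJ)/def2-SVP in the gas phase. The blind forecast of 23.0 kcal/mol for the barrier in electronic energy above the separated molecules at ωB97M-V/def2-TZVP//B3LYP-D3(BJ)/def2-SVP in the gas phase lies 1.1 kcal/mol over the calculated value and counts as a hit.

From where else can one count? The two partners form a complex, and from it the same saddle point shows a 23.7 kcal/mol barrier in electronic energy above the complex of the two partners at ωB97M-V/def2-TZVP//B3LYP-D3(BJ)/def2-SVP in the gas phase. At the geometry's own level, counted from the complex of the two partners the barrier in electronic energy at B3LYP-D3(BJ)/def2-SVP in the gas phase is 4.1 kcal/mol higher than counted from the separated molecules. Keep basis-set superposition in mind: with a double-zeta basis, partners that sit close use each other's basis functions, so the complex and the saddle point both come out a few kcal/mol too low relative to the separated molecules.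

What do other levels make of the same geometries? Side by side, the barrier in electronic energy above the separated molecules in the gas phase, always with the saddle point and the minima on both sides as optimised at B3LYP-D3(BJ)/def2-SVP, comes to 16.5 kcal/mol at B3LYP-D3(BJ)/def2-SVP, 21.3 kcal/mol at B3LYP-D3(BJ)/def2-TZVP, 20.4 kcal/mol at M06-2X/6-311+G(d,p), 19.9 kcal/mol at ωB97X-D/def2-SVP and 21.9 kcal/mol at ωB97M-V/def2-TZVP.

There remains the energy of the product side. The computed result is a reaction energy of -29.9 kcal/mol in electronic energy between the separate, relaxed molecules of the two sides at ωB97M-V/def2-TZVP//B3LYP-D3(BJ)/def2-SVP in the gas phase. On this quantity, the blind forecast of -22.0 kcal/mol for the reaction energy in electronic energy between the separate, relaxed molecules of the two sides at ωB97M-V/def2-TZVP//B3LYP-D3(BJ)/def2-SVP in the gas phase lies 7.9 kcal/mol over the calculated value.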